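A: The forecaster pictured a cycle straight away on seeing this drawing: `CC[CH2:5][C:6]1([S@@:8](C)=[O:4])CCC1>>CC[CH:5]=[C:6]1CCC1.C[S:8][OH:4]`. As drawn, from left to right, this step is a sulfoxide syn elimination.

B: Read the structures for me.

A: H5 is bonded to C5, the carbon of the propyl chain that is joined to C6. C6 bears S8 and belongs to a four-membered ring. S8 bears a methyl group and O4. H5-O4 forms, H5-C5 and C6-S8 break, C5-C6 rises to a double bond, and S8-O4 drops to a single bond.

B: And the cycle that was pictured?

A: The forecaster pictured C5, C6, S8, O4 and H5 in one cyclic arrangement. O4 would pull H5 off C5 while C6-S8 broke.

B: What would it weigh for the barrier?

A: The forecaster reasoned that a bond from sulfur to a quaternary carbon should loosen readily. Alkyl groups on the new double bond should stabilise it. The forecaster argued that a double bond exocyclic to a four-membered ring would offset part of that gain. H5 should be reasonably acidic for this kind of transfer. The forecaster concluded that these opposing effects would balance out in one committed figure for the barrier.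

B: And the geometry at the transition state?

A: The forecaster expected C6-S8 to be stretched beyond its normal length without being severed. It expected H5-O4 to have closed in on a bonding distance. The forecaster reasoned that bond making and bond breaking would stand about midway, and that the products would gain no strong stabilisation over the reactant. It concluded that the transition state would be central.

B: Now the calculation. Is there one clear saddle point?

A: The optimised structure has a single imaginary frequency of 889i cm-1, and the calculation gives an angle H5-C5-C6-S8 of 5° at the transition state.

B: Take the hydrogen's new partner.

A: The calculation has H5-O4 at 1.32 Å at the transition state. The forecast of 1.35 Å for H5-O4 proved 0.03 Å too long, which counts as a hit. Its final value is H5-O4 at 0.98 Å at the product end of the path.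

B: The bond that the hydrogen leaves?

A: It runs from H5-C5 at 1.10 Å at the reactant end of the path to H5-C5 at 1.30 Å at the transition state.

B: And the bond to sulfur?

A: That one runs from C6-S8 at 1.88 Å at the reactant end of the path to C6-S8 at 2.53 Å at the transition state. As for the carbon-sulfur distance, the forecast of 2.35 Å for C6-S8 proved 0.18 Å too short.

B: Distances alone leave the bonding open. How far has each bond come?

A: For this question, by bond order is meant the Wiberg bond order in the IAO basis, by charge the IAO charge, at B3LYP-D3(BJ)/def2-SVP. The saddle point shows a bond order of 0.38 for H5-O4 at the transition state and a bond order of 0.50 for H5-C5. The bond order of H5-C5 at the transition state, 0.50, is larger than that of C6-S8, 0.34. Between the two carbons of the new alkene, the structure has a bond order of 1.33 for C5-C6 at the transition state.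

B: And the charges?

A: Sulfur has 1.01 e on S8 at the reactant end of the path against 0.58 e on S8 at the transition state. Oxygen has -0.88 e on O4 at the reactant end of the path against -0.70 e on O4 at the transition state. The migrating hydrogen has 0.11 e on H5 at the reactant end of the path against 0.23 e on H5 at the transition state.

B: Put the bonds on a common scale.

A: H5-O4 stands at 46% of its change in bond order, and H5-C5 stands at 49% of its change in bond order. At the transition state, H5-C5 and H5-O4 are about equally far along. C6-S8 stands at 59% of its change in bond order at the transition state. The three forming and breaking bonds have made 51% of their change in bond order on average. Along the path the bonds change in one stage. On the look of the saddle point, the blind forecast that the transition state would be central holds: this is a central transition state.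

B: That leaves the energies.

A: For these, unless something else is named, barriers are counted from the minimum at the reactant end of the path and given in electronic energy with zero-point energy, in the gas phase, at ωB97M-V/def2-TZVP//B3LYP-D3(BJ)/def2-SVP. The step as a whole comes with a reaction energy of 9.8 kcal/mol at ωB97M-V/def2-TZVP//B3LYP-D3(BJ)/def2-SVP in the gas phase, in electronic energy with zero-point energy, between the minima at the two ends of the path.

B: And the climb to the saddle point?

A: The climb comes out as a 32.5 kcal/mol barrier at ωB97M-V/def2-TZVP//B3LYP-D3(BJ)/def2-SVP in the gas phase, in electronic energy with zero-point energy, above the minimum at the reactant end of the path. The blind forecast of 28.0 kcal/mol for the barrier in electronic energy with zero-point energy above the minimum at the reactant end of the path at ωB97M-V/def2-TZVP//B3LYP-D3(BJ)/def2-SVP in the gas phase proved 4.5 kcal/mol too low.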